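`Fc1c(F)c(F)c([C:2]([CH+][CH:5]=[CH2:3])=[CH2:7])c(F)c1F>>Fc1c(F)c(F)c([C:2]2=C[CH+:5][CH2:3][CH2:7]2)c(F)c1F`

`Br[C:2]([CH+][CH:5]=[CH2:3])=[CH2:7]>>Br[C:2]1=C[CH+:5][CH2:3][CH2:7]1`

One class holds both reactions shown: taken from left to right as drawn, either one is a 4 pi electrocyclic ring closure of a pentadienyl cation.

One swap separates the two drawings: the group on C2 is a pentafluorophenyl ring in the pentafluorophenyl member and a single bromine atom in the bromo member. Left-hand side, for both members: an open chain of five carbons carrying a positive charge, running C7, C2, an unlabelled carbon, C5, C3. C7 and C3 are the methylene ends, and the formal charge is drawn on the unlabelled carbon between C2 and C5. Right-hand side, for both members: a five-membered carbon ring, its atoms being C2, the unlabelled carbon, C5, C3 and C7, with the formal charge now drawn on C5.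

New on the right: the C3-C7 bond, which joins the two chain ends, so the ring closes. A double bond also appears between C2 and the unlabelled carbon. C3-C5 drops to a single bond, and C2-C7 drops to a single bond. No connection between two atoms on the left is missing on the right.

Where the group sits: on C2, on each side. That puts it directly on an atom whose bonds change. C2 is bonded to C7, so the group stands one atom off the new bond. The bromine is bonded straight to C2. The pentafluorophenyl ring is joined to C2 through its one carbon that bears no fluorine, and each of its other five carbons bears a fluorine.

What is compared throughout is the electronic reaction energy in the gas phase; both reaction energies are defined alike: the difference between the reactant and the product, each at its lowest located minimum, with the left-hand side subtracted; lower means further towards the negative; at 1.0 kcal/mol or less apart, two reaction energies are too close to call; the same structures, those optimised at B3LYP-D3(BJ)/def2-SVP, are used at both levels.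

At B3LYP/def2-SVP the pentafluorophenyl member shows a reaction energy of -34.3 kcal/mol, the bromo member one of -26.8 kcal/mol, so that the pentafluorophenyl member lies 7.5 kcal/mol lower.

At B3LYP-D3(BJ)/def2-SVP the reaction energy of the pentafluorophenyl member is -34.4 kcal/mol and that of the bromo member -27.4 kcal/mol: the pentafluorophenyl member is lower in reaction energy by 7.0 kcal/mol.

Subtracting the pentafluorophenyl member's reaction energy from the bromo member's gives the energy of a formal exchange: the bromo member's reaction forwards, the pentafluorophenyl member's backwards.

The step from B3LYP/def2-SVP to B3LYP-D3(BJ)/def2-SVP changes the reaction energy of the pentafluorophenyl member by -0.1 kcal/mol and that of the bromo member by -0.6 kcal/mol: the difference goes from +7.5 kcal/mol to +7.0 kcal/mol, a change of 0.5 kcal/mol.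

From 35 reactions of this class 48 pairs were formed and counted: 0.4 kcal/mol is the median size of a difference's change, 0.7 kcal/mol that of a reaction energy's shift; in eight pairs out of ten the change is 0.8 kcal/mol or less; 46 pairs can be ranked at B3LYP/def2-SVP, and at B3LYP-D3(BJ)/def2-SVP the ranking is unchanged in 46, reversed in none and lost, as too close, in none; the pairs counted for the class include this pair.

Looking ahead to the next pair of this class, the difference at B3LYP-D3(BJ)/def2-SVP can be put equal to the one at B3LYP/def2-SVP, a rule that is off by 0.8 kcal/mol or less eight times out of ten; the ranking is kept in 46 of 46 ranked pairs; one reaction energy alone shifts by 0.7 kcal/mol in the median, more than the 0.4 kcal/mol of a difference but short of double; the accuracy of either level is not what these counts test.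

For this pair the rule is off by 0.5 kcal/mol, a miss within the 0.8 kcal/mol that covers eight pairs in ten; the ranking is the same both times: the pentafluorophenyl member lies lower at B3LYP/def2-SVP and at B3LYP-D3(BJ)/def2-SVP.

How often such an estimate holds was counted on some computed cases of the class; for further cases it may hold less often.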